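`C=C/[CH:5]=[N+:6](/C)[O-:7].CCC[C:1]#[N:4]>>C=C[C@@H:5]1[N:6](C)[O:7][C:1](CCC)=[N:4]1`

`C/[CH:5]=[N+:6](/C)[O-:7].CCC[C:1]#[N:4]>>CCC[C:1]1=[N:4][C@@H:5](C)[N:6](C)[O:7]1`

One class holds both reactions shown: taken from left to right as drawn, either one is a 1,3-dipolar cycloaddition of a nitrone to a cyano group.

The vinyl member and the methyl member share their nitrile, which carries a propyl group on C1 of the cyano group N4-C1, and the core of their nitrone on the left-hand side: C5 doubly bonded to N6, with N6 bearing a methyl group, a positive formal charge and O7, which carries a negative formal charge. The right-hand side of each reaction is one neutral molecule with a ring of five atoms: C5, N6, O7, C1 and N4. Two bonds are new there: C5-N4 and O7-C1. No pair of atoms loses its bond. C5-N6 drops to a single bond, and N4-C1, a triple bond on the left-hand side, is a double bond on the right-hand side. The formal charges on N6 and O7 are gone. The one group changed is the substituent on C5: a vinyl group in the vinyl member, a methyl group in the methyl member. On both sides of each reaction it sits directly on C5, an atom whose bonds change: on the left-hand side on the carbon of the C5-N6 double bond, on the right-hand side on the ring carbon bonded to N4 and N6.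

Structures are not part of the comparison: reactants and products are the gas-phase ones in both media; reaction energies are ranked with their signs, the more negative being the lower, and not ranked at 1.0 kcal/mol or less apart; the reaction energies compared are electronic ones, from the single level B3LYP-D3(BJ)/def2-SVP; one definition serves both members: right-hand side less left-hand side, taken between the separate, relaxed molecules of the two sides. In the gas phase, -19.7 kcal/mol is computed as the reaction energy of the vinyl member, -26.0 kcal/mol as that of the methyl member; the two differ by 6.3 kcal/mol, with the methyl member the lower. The vinyl member has a reaction energy of -16.0 kcal/mol in a conductor-like polarizable continuum model of toluene, the methyl member one of -22.2 kcal/mol; the two differ by 6.2 kcal/mol, with the methyl member the lower. On paper, the methyl member's reaction forwards and the vinyl member's backwards add up to an exchange, whose energy is the methyl member's reaction energy less the vinyl member's. The shifts from the gas phase to the conductor-like model of toluene are +3.7 kcal/mol (the vinyl member) and +3.8 kcal/mol (the methyl member); the difference was -6.3 kcal/mol and becomes -6.2 kcal/mol: a change of 0.1 kcal/mol. Within the class (48 counted pairs from 43 reactions), the median sizes are 2.7 kcal/mol for the shift of a reaction energy and 0.4 kcal/mol for the change of a difference; in eight pairs out of ten the change stays at 1.5 kcal/mol or less; for the 27 pairs that can be ranked in the gas phase, the ranking in the conductor-like model of toluene is the same in 25, reversed in none and too close to call in 2; that count includes this pair. On a further pair from this class, take the difference as it stands in the gas phase and use that value in the conductor-like model of toluene: eight pairs out of ten stay within 1.5 kcal/mol; the lower member stays the lower in 25 of 27 pairs that can be ranked; one reaction energy alone shifts by 2.7 kcal/mol in the median, at least double the 0.4 kcal/mol of a difference; the 1.5 kcal/mol reflects how the differences scatter, not how accurate the continuum model is. This pair's own difference changes by 0.1 kcal/mol between the two settings, within the rule's 1.5 kcal/mol; the ranking is the same both times: the methyl member lies lower in the gas phase and in the conductor-like model of toluene.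

How often such an estimate holds was counted on some computed cases of the class; for further cases it may hold less often.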